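`COc1ccccc1[S@:8](=O)[O:4][CH2:2][C:1]#[C:5]C`

Question: what number is "the barrier" of this step, once the kind of energy and the starting point of the count have been chosen?

The ring in which the bonds change has five atoms, S8, O4, C2, C1 and C5, and the reaction is `COc1ccccc1[S@:8](=O)[O:4][CH2:2][C:1]#[C:5]C>>COc1ccccc1[S:8](=O)([C:5](C)=[C:1]=[CH2:2])=[O:4]`. The step drawn here, read from left to right, is a [2,3] rearrangement of a propargyl sulfinate to an allenyl sulfone. Reading the two sides, C5-S8 forms and C2-O4 breaks. The sulfur atom S8 keeps O4 and takes on C5, the carbon that bears the methyl group, while the methylene carbon C2 parts from oxygen. C1-C2 rises to a double bond, O4-S8 rises to a double bond, and C5-C1 goes from a triple to a double bond.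

How high does this saddle point lie? Does that height change with the kind of energy? From which point is it counted?

Unless something else is named, barriers are counted from the reactant at its lowest located minimum and given in electronic energy, in the gas phase, at ωB97M-V/def2-TZVP//B3LYP-D3(BJ)/def2-SVP. On that footing the step has a 27.4 kcal/mol barrier above the reactant at its lowest located minimum, in electronic energy at ωB97M-V/def2-TZVP//B3LYP-D3(BJ)/def2-SVP in the gas phase.

Zero-point energy is the energy of vibration that a molecule retains even in its lowest vibrational state. What does this term do to the height of the saddle point? The step now has a 26.8 kcal/mol barrier above the reactant at its lowest located minimum, in electronic energy with zero-point energy at ωB97M-V/def2-TZVP//B3LYP-D3(BJ)/def2-SVP in the gas phase. At B3LYP-D3(BJ)/def2-SVP in the gas phase, electronic energy with zero-point energy in place of electronic energy moves the barrier, counted from the reactant at its lowest located minimum, by 0.6 kcal/mol: the two values count as about the same.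

Enthalpy is the next kind on the way. The step there has a 26.0 kcal/mol barrier above the reactant at its lowest located minimum, in enthalpy at ωB97M-V/def2-TZVP//B3LYP-D3(BJ)/def2-SVP in the gas phase. At B3LYP-D3(BJ)/def2-SVP in the gas phase, enthalpy in place of electronic energy lowers the barrier, counted from the reactant at its lowest located minimum, by 1.4 kcal/mol.

Free energy comes next, and two choices open there: the treatment of the low modes and the standard state. Taking every mode as harmonic, the step has a 29.3 kcal/mol barrier above the reactant at its lowest located minimum, in free energy (harmonic, 1 atm) at ωB97M-V/def2-TZVP//B3LYP-D3(BJ)/def2-SVP in the gas phase. At B3LYP-D3(BJ)/def2-SVP in the gas phase, free energy (harmonic, 1 atm) in place of electronic energy raises the barrier, counted from the reactant at its lowest located minimum, by 1.9 kcal/mol.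

What happens when the low modes are handled otherwise? The step then has a 28.1 kcal/mol barrier above the reactant at its lowest located minimum, in free energy (low modes after Grimme, 1 atm) at ωB97M-V/def2-TZVP//B3LYP-D3(BJ)/def2-SVP in the gas phase. At B3LYP-D3(BJ)/def2-SVP in the gas phase, free energy (low modes after Grimme, 1 atm) in place of electronic energy moves the barrier, counted from the reactant at its lowest located minimum, by 0.7 kcal/mol: the two values count as about the same.

And the standard state? With harmonic modes once more, the step has a 29.3 kcal/mol barrier above the reactant at its lowest located minimum, in free energy (harmonic, 1 M) at ωB97M-V/def2-TZVP//B3LYP-D3(BJ)/def2-SVP in the gas phase. Keeping this standard state and changing the modes again, it has a 28.1 kcal/mol barrier above the reactant at its lowest located minimum, in free energy (low modes after Grimme, 1 M) at ωB97M-V/def2-TZVP//B3LYP-D3(BJ)/def2-SVP in the gas phase.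

From where is all this counted? The reactant is a single molecule, so no separated partners enter the count. One other starting point remains, and from it the step has a 27.4 kcal/mol barrier above the minimum at the reactant end of the path, in electronic energy at ωB97M-V/def2-TZVP//B3LYP-D3(BJ)/def2-SVP in the gas phase.

Where does the step lead? The path has a reaction energy that comes to 0.6 kcal/mol between the minima at the two ends of the path, in electronic energy at B3LYP-D3(BJ)/def2-SVP in the gas phase. The path also has a reaction energy that comes to -11.3 kcal/mol between the minima at the two ends of the path, in electronic energy at ωB97M-V/def2-TZVP//B3LYP-D3(BJ)/def2-SVP in the gas phase.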